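Look at the groups around the reacting atoms in `C/[CH:8]=[CH:6]/[CH2:5][SiH2:4]c1cccc(Cl)c1>>C[C@@H:8]([CH:6]=[CH2:5])[SiH2:4]c1cccc(Cl)c1`. What sits on the silicon? Si4 carries two hydrogens and a meta-chlorophenyl group, and its fourth bond runs to C5. As drawn, from left to right, this step is a 1,3-silyl shift of an allylsilane.

Take the left side with me. You have an allylsilane whose methylene carbon C5 carries two hydrogens and is joined by a single bond to C6. C6 is joined to C8 by a double bond, drawn trans, and C8 carries one hydrogen and a methyl group.

What do you find on the right? The product is an isomer of that molecule, and its silicon stands on C8. C8 now has four different partners: Si4, a hydrogen, the methyl group and C6. It is drawn as a stereocentre with one definite configuration.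

Which bonds must change? Si4-C8 forms, and Si4-C5 breaks. And the three carbons between those two bonds? C5-C6 rises to a double bond, and C6-C8 drops to a single bond. C5 ends up as a terminal methylene end, and with C6 it makes up a vinyl group on C8.

Reaction energies are differences between the reactant and the product, each at its lowest located minimum; both levels are run on one set of geometries, from B3LYP-D3(BJ)/def2-SVP; the energies are electronic, in the gas phase.

From B3LYP/def2-SVP to B3LYP-D3(BJ)/def2-SVP this step's reaction energy goes from 4.6 kcal/mol to 4.8 kcal/mol; the shift is +0.2 kcal/mol.

Among the 227 steps counted for this class, the median shift is -2.0 kcal/mol, with eight of ten between -2.8 kcal/mol and -0.7 kcal/mol; this step, one of those counted, lies over that span.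

Given a further step of the class, the reaction energy at B3LYP-D3(BJ)/def2-SVP is estimated as the one at B3LYP/def2-SVP less 2.0 kcal/mol; 1.3 kcal/mol is the margin (how far that span reaches from its median); what the margin covers is the shift's spread among the counted steps, not the error of either level.

Applied to this step, the rule turns 4.6 kcal/mol into 2.6 kcal/mol (less 2.0 kcal/mol); at B3LYP-D3(BJ)/def2-SVP the calculation gives 4.8 kcal/mol, a gap of 2.2 kcal/mol, outside the margin.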